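In the reaction `C/[CH:6]=[N+:9](/C)[O-:5].C/[CH:2]=[N:3]/C>>C[C@H:6]1[N:9](C)[O:5][N:3](C)[C@@H:2]1C`, one methyl group sits on each of C6, N9, C2 and N3, C6 and C2 each also bear one hydrogen, and O5 carries no substituent. The step drawn here, read from left to right, is a 1,3-dipolar cycloaddition of a nitrone to an imine. This way round is one of two ways in which these two partners could add; calculation alone does not settle which way such partners take in an experiment. The nitrone `C/[CH:6]=[N+:9](/C)[O-:5]` has a double bond between C6 and N9, a formal positive charge on N9 and a formal negative charge on O5. The imine `C/[CH:2]=[N:3]/C` has a double bond between C2 and N3. C6-C2 forms as a new bond, and O5-N3 forms as a new bond. C6-N9 drops to a single bond, and C2-N3 drops to a single bond. The product `C[C@H:6]1[N:9](C)[O:5][N:3](C)[C@@H:2]1C` is an uncharged five-membered ring of C6, N9, O5, N3 and C2, with stereocentres at C6 and C2. The transition state is endo. The geometries are those optimised in the gas phase, and a solvent model enters by single-point energies on them; all barriers rest on electronic energies from B3LYP-D3(BJ)/def2-SVP; each barrier stands above the separated molecules. From the gas phase to a conductor-like polarizable continuum model of toluene this step's barrier goes from 21.5 kcal/mol to 23.1 kcal/mol, and the shift is +1.6 kcal/mol. In the class as counted, 63 steps, the shifts centre on a median of +1.9 kcal/mol, with eight of ten inside +1.2 kcal/mol to +2.5 kcal/mol; this step, itself not counted, lies within that span; like most steps that carry a note of their own, this step was left out of the count. If a further step of this class is in question, the class's rule gives that step's barrier in the conductor-like model of toluene as the one in the gas phase plus 1.9 kcal/mol; the margin on that is 0.7 kcal/mol, the farthest that the span runs from its median; no error of a continuum model is in that margin, only the spread of the shift. Carried out on this step, the rule gives 21.5 kcal/mol plus 1.9 kcal/mol, that is 23.4 kcal/mol; computed in the conductor-like model of toluene, the barrier is 23.1 kcal/mol; the two lie 0.3 kcal/mol apart, inside the margin; without the 1.9 kcal/mol of the rule the gap is 1.6 kcal/mol.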